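`Br[c:6]1[cH:5][cH:8]o[cH:9]1.O=[N+]([O-])[CH:2]=[CH2:1]`

Two bonds have to be made here: C8-C2 forms and C9-C1 forms. I write the bromo member out to keep the labels straight: `Br[c:6]1[cH:5][cH:8]o[cH:9]1.O=[N+]([O-])[CH:2]=[CH2:1]>>O=[N+]([O-])[C@@H:2]1[C@H:8]2O[C@H:9]([C:6](Br)=[CH:5]2)[CH2:1]1`. The furan gives C8 and C9, the two carbons beside the ring oxygen. The nitroalkene gives C2, which carries the nitro group, and C1, its methylene end. In the product C5-C6 rises to a double bond, and C2-C1 drops to a single bond. The reacting atoms form a ring of six atoms at the transition state, endo in both members.

Now the one change. In `Br[c:6]1[cH:5][cH:8]o[cH:9]1` a bromine stands on C6. In `N#C[c:6]1[cH:5][cH:8]o[cH:9]1` a cyano group stands there. The nitroalkene `C=C[N+](=O)[O-]` is untouched. C6 takes no new bond itself. It is the direct neighbour of C9, which does. C8 is one atom further round the ring.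

What do I want to know? How high is each barrier? Which new bond has come further in each member? What charge sits on C9, next to the varied group? Where does each step end?

I fix the convention for energies: unless something else is named, an energy here is an electronic energy at ωB97M-V/def2-TZVP on geometries from B3LYP-D3(BJ)/def2-SVP in the gas phase, and a barrier is counted from the separated molecules. Then the barriers: from the cyano member to the bromo member the barrier in electronic energy above the separated molecules at ωB97M-V/def2-TZVP//B3LYP-D3(BJ)/def2-SVP in the gas phase goes down by 3.4 kcal/mol, from 17.6 kcal/mol to 14.2 kcal/mol.

Next the transition states, and for them I need one more convention: the charges are IAO charges and the bond orders are of Wiberg's kind, in the IAO basis, at B3LYP-D3(BJ)/def2-SVP. The bond beside the varied group is C9-C1, and I ask about it against C8-C2. For bromine, C9-C1 is further along than C8-C2 at the transition state of the bromo member. For the cyano group, at the transition state of the cyano member, C9-C1 is further along than C8-C2. On the position along the path, the transition state is central in both members.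

Now C9 itself. The optimised structures show a charge of 0.06 e on C9 at the transition state of the bromo member and a charge of 0.08 e on C9 at the transition state of the cyano member. For the remaining descriptors, the two members are about the same in the mean share of their change in bond order that the two forming bonds have made, the charge on C8, the charge on C2, the charge on C1 and the synchronicity, all at the transition state.

Where does each step end? On the product side, the reaction energy in electronic energy between the separate, relaxed molecules of the two sides at ωB97M-V/def2-TZVP//B3LYP-D3(BJ)/def2-SVP in the gas phase for the bromo member, -19.2 kcal/mol, is lower than that for the cyano member, -15.5 kcal/mol.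

One more look at the barriers, at the level of the geometries: the barrier in electronic energy above the separated molecules at B3LYP-D3(BJ)/def2-SVP in the gas phase for the bromo member, 9.5 kcal/mol, is lower than that for the cyano member, 12.3 kcal/mol.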